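`C[C:4](=[O:3])[C:5](c1ccncc1)=[C:1]=[O:8].[CH2:6]=[O:10]>>C[C:4]1=[C:5](c2ccncc2)[C:1](=[O:8])[O:10][CH2:6][O:3]1`: two bonds to make, O3-C6 and C1-O10, and none to break outright.

As drawn, from left to right, this step is a [4+2] cycloaddition of an alpha-oxoketene with a carbonyl compound to a 1,3-dioxin-4-one.

The left side holds two molecules. One is the ketene: C1 is double-bonded to O8 and to C5, giving the cumulated run O8, C1, C5. Beyond C1, C5 carries two groups: a pyridine ring, attached through the ring carbon opposite its nitrogen, and an acetyl group, whose carbonyl carbon is C4 and whose carbonyl oxygen is O3. The other molecule is formaldehyde, with C6 as its carbon, two hydrogens on that carbon, and O10 as its oxygen. The right side holds one molecule, built on a six-membered ring that runs O3, C4, C5, C1, O10, C6. C6 is now a methylene between O3 and O10. C1, bonded to C5, O8 and O10, is the carbonyl carbon of a cyclic ester. C6-O10 drops to a single bond, and O3-C4 and C5-C1 do the same. C4-C5 rises to a double bond, which carries the methyl group on C4 and the pyridine ring on C5.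

The energies are electronic, in the gas phase; each reaction energy is taken between the separate, relaxed molecules of the two sides; one set of geometries, optimised at B3LYP-D3(BJ)/def2-SVP, serves both levels.

The reaction energy of this step is -33.1 kcal/mol at B3LYP/def2-SVP, -37.8 kcal/mol at B3LYP-D3(BJ)/def2-SVP; that is a shift of -4.7 kcal/mol.

Within the class, over 473 counted steps, the same change of level shifts the reaction energy by -6.1 kcal/mol in the median, by -7.6 kcal/mol to -4.3 kcal/mol in eight of ten; this step, one of those counted, lies inside that span.

On a further step of the class, the estimate of the reaction energy at B3LYP-D3(BJ)/def2-SVP is the value at B3LYP/def2-SVP less 6.1 kcal/mol, give or take 1.8 kcal/mol (how far the span above reaches from its median); the margin tells how well the one level can stand in for the other in this class, not how accurate either is.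

This step by the rule: -33.1 kcal/mol less 6.1 kcal/mol comes to -39.2 kcal/mol, against -37.8 kcal/mol at B3LYP-D3(BJ)/def2-SVP; the difference, 1.4 kcal/mol, is inside the margin.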